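`CO[C:8]1=[C:9](OC)[C@@H:4](C2CC2)[C:5]1=O`

Let us start with what stands on the ring before we draw any arrow. The molecule is a four-membered ring with a carbonyl carbon, C5, whose neighbours in the ring are C4 and C8. C4 carries a cyclopropyl group and one hydrogen. C8 and C9, the two ends of the ring double bond, each carry a methoxy group, and C9 is also bonded to C4. Here is the step as we draw it: `CO[C:8]1=[C:9](OC)[C@@H:4](C2CC2)[C:5]1=O>>CO[C:8](/[C:9](OC)=[CH:4]\C1CC1)=[C:5]=O`. As drawn, from left to right, this step is an electrocyclic ring opening of a cyclobutenone to a vinylketene.

Reading across the arrow, C5-C4 breaks. C5-C8 rises to a double bond, and C5 keeps its oxygen, which gives the ketene end of the product. C9-C4 rises to a double bond, and C8-C9 drops to a single bond. The methoxy groups stay on C8 and C9, and the cyclopropyl group stays on C4.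

We have one saddle point for these changes. It and the minima on both sides were optimised at B3LYP-D3(BJ)/def2-SVP, and every other level we use is a single point on those geometries. Two questions are open on the board. How high is the barrier at each level? And how large is the shift from the geometry's own level to each of the others?

Unless something else is named, an energy here is an electronic energy at B3LYP-D3(BJ)/def2-SVP in the gas phase, and a barrier is counted from the reactant at its lowest located minimum. We begin there: the step meets a barrier of 30.4 kcal/mol in electronic energy above the reactant at its lowest located minimum at B3LYP-D3(BJ)/def2-SVP in the gas phase. Between the two sides of the arrow lies a 15.9 kcal/mol reaction energy in electronic energy between the separate, relaxed molecules of the two sides at B3LYP-D3(BJ)/def2-SVP in the gas phase.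

Next come the single points, taking M06-2X/6-311+G(d,p) first. The calculation gives a barrier of 34.0 kcal/mol in electronic energy above the reactant at its lowest located minimum at M06-2X/6-311+G(d,p)//B3LYP-D3(BJ)/def2-SVP in the gas phase. For the two sides of the arrow we get a 15.9 kcal/mol reaction energy in electronic energy between the separate, relaxed molecules of the two sides at M06-2X/6-311+G(d,p)//B3LYP-D3(BJ)/def2-SVP in the gas phase. In electronic energy in the gas phase, the change from B3LYP-D3(BJ)/def2-SVP to M06-2X/6-311+G(d,p)//B3LYP-D3(BJ)/def2-SVP raises the barrier, counted from the reactant at its lowest located minimum, by 3.6 kcal/mol.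

Then comes M06-2X/def2-TZVP, which has the same functional with another basis set. Here the step meets a barrier of 33.6 kcal/mol in electronic energy above the reactant at its lowest located minimum at M06-2X/def2-TZVP//B3LYP-D3(BJ)/def2-SVP in the gas phase. The two sides of the arrow come to a 15.6 kcal/mol reaction energy in electronic energy between the separate, relaxed molecules of the two sides at M06-2X/def2-TZVP//B3LYP-D3(BJ)/def2-SVP in the gas phase. In electronic energy in the gas phase, the change from B3LYP-D3(BJ)/def2-SVP to M06-2X/def2-TZVP//B3LYP-D3(BJ)/def2-SVP raises the barrier, counted from the reactant at its lowest located minimum, by 3.2 kcal/mol.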